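Around the reacting atoms of `COC(=O)[C:5]1=[CH:7][C@@H:2]2[C@@H](CC#N)C[C@H:1]1[O:6][C:8]2=O>>COC(=O)[C:5]1=[CH:1]C[C@H](CC#N)[CH:2]=[CH:7]1.O=[C:8]=[O:6]` stand two groups: a methyl ester on C5 and, on the ring carbon next to C2, a cyanomethyl group. The step drawn here, read from left to right, is a retro-Diels-Alder loss of carbon dioxide from the bicyclic adduct of a 2-pyrone and an alkene.

The reactant is a bicyclic lactone. Its six-membered carbocycle runs through C5, C7, C2, the carbon with the cyanomethyl group, a methylene carbon and C1. C1 and C2 are the bridgeheads, each with one hydrogen, and the lactone bridge spans them: C1 carries the ring oxygen O6, O6 is joined to the carbonyl carbon C8, and C8 is bonded to C2. C5 and C7 share the ring double bond, and C7 bears one hydrogen.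

Two bonds break, C2-C8 and C1-O6, and both belong to the lactone bridge. C8 departs with O6 and its carbonyl oxygen as carbon dioxide, `O=[C:8]=[O:6]`. In that molecule O6-C8 rises to a double bond. The other product is the cyclohexadiene `COC(=O)[C:5]1=[CH:1]C[C@H](CC#N)[CH:2]=[CH:7]1`. In its ring C2-C7 rises to a double bond, C5-C1 rises to a double bond, and C7-C5 drops to a single bond. The new conjugated diene runs through C1, C5, C7 and C2, with the ester group on C5 and one hydrogen on each of the other three.

Geometries from B3LYP-D3(BJ)/def2-SVP; on them electronic energies in the gas phase, barriers from the reactant at its lowest located minimum. The barrier of this step: 31.8 kcal/mol at B3LYP/def2-SVP; 31.4 kcal/mol at B3LYP-D3(BJ)/def2-SVP; the move, -0.4 kcal/mol. In its class, 244 steps computed alike, the same change comes to -0.3 kcal/mol in the median and to between -0.7 kcal/mol and +0.2 kcal/mol in eight of ten: this step lies inside that span. In the median the class hardly moves, by -0.3 kcal/mol: what matters is the allowance; for a next step of this class computed alike, add the class's median to its barrier at B3LYP/def2-SVP and allow 0.5 kcal/mol either way for the barrier at B3LYP-D3(BJ)/def2-SVP: the sum lay that near in eight of ten or more of the steps counted. With nothing added this step's barriers at B3LYP/def2-SVP and at B3LYP-D3(BJ)/def2-SVP lie 0.4 kcal/mol apart; with the median added the sum reads 31.5 kcal/mol and misses by 0.1 kcal/mol: within the allowance. This step belongs to the 244 steps counted.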